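The reactant `O[N:6]1[CH2:2][N:3]=[CH:5][NH:1]1` is a five-membered ring made of three nitrogen and two carbon atoms. N6 carries a hydroxyl group and is bonded in the ring to the methylene carbon C2 and to N1, which bears a hydrogen. N1 is joined to C5, a carbon with one hydrogen, and C5 is drawn with a double bond to N3, which in turn is bonded to C2. With labels the step reads `O[N:6]1[NH:1][CH:5]=[N:3][CH2:2]1>>O/[N:6]=[NH+:1]\[CH:5]=[N:3]/[CH2-:2]`. Only one bond is cut: C2-N6 breaks, so the ring opens to the chain `[CH2-:2]/[N:3]=[CH:5]\[NH+:1]=[N:6]/O`. In the drawn product N6-N1 rises to a double bond, N1 takes a formal positive charge and keeps its hydrogen, and C2 is left as a terminal methylene end with a formal negative charge, still attached to N3. The hydroxyl group stays on N6 throughout. The product is thus drawn with separated charges at C2 and N1 in a chain of five atoms, while the reactant is drawn neutral at every atom. How high is the saddle point of this ring opening, and what does the open chain cost against the ring? A convention comes before any energy: the level is B3LYP-D3(BJ)/def2-SVP in the gas phase and the energies are given in electronic energy, unless something else is named; a barrier is counted from the minimum at the reactant end of the path. The optimised structures yield a barrier of 38.9 kcal/mol in electronic energy above the minimum at the reactant end of the path at B3LYP-D3(BJ)/def2-SVP in the gas phase. The open chain lies at a reaction energy of 29.6 kcal/mol in electronic energy between the minima at the two ends of the path at B3LYP-D3(BJ)/def2-SVP in the gas phase. What part of the barrier belongs to the dispersion term? Single points on these structures show that at B3LYP-D3(BJ)/def2-SVP, in electronic energy, the D3(BJ) dispersion term moves the barrier, counted from the minimum at the reactant end of the path, by 0.3 kcal/mol, which counts as about the same. The reaction energy then comes out as a reaction energy of 29.5 kcal/mol in electronic energy between the minima at the two ends of the path at B3LYP/def2-SVP//B3LYP-D3(BJ)/def2-SVP in the gas phase. What do the two remaining levels find for the same saddle point and the same minima? For the next one, set against B3LYP-D3(BJ)/def2-SVP, M06-2X/def2-TZVP//B3LYP-D3(BJ)/def2-SVP raises the barrier, counted from the minimum at the reactant end of the path, by 10.3 kcal/mol, both in electronic energy in the gas phase. The chain is placed there at a reaction energy of 39.9 kcal/mol in electronic energy between the minima at the two ends of the path at M06-2X/def2-TZVP//B3LYP-D3(BJ)/def2-SVP in the gas phase. For the other, set against B3LYP-D3(BJ)/def2-SVP, ωB97M-V/def2-TZVP//B3LYP-D3(BJ)/def2-SVP raises the barrier, counted from the minimum at the reactant end of the path, by 11.0 kcal/mol, both in electronic energy in the gas phase. Its value for the ring opening is a reaction energy of 42.6 kcal/mol in electronic energy between the minima at the two ends of the path at ωB97M-V/def2-TZVP//B3LYP-D3(BJ)/def2-SVP in the gas phase. Side by side, on the geometries optimised at B3LYP-D3(BJ)/def2-SVP, the saddle point's and those of the minima on both sides, the barrier in electronic energy above the minimum at the reactant end of the path in the gas phase comes to 38.9 kcal/mol at B3LYP-D3(BJ)/def2-SVP, 39.2 kcal/mol at B3LYP/def2-SVP, 49.3 kcal/mol at M06-2X/def2-TZVP and 49.9 kcal/mol at ωB97M-V/def2-TZVP.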